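Two bonds are at stake in `c1ccc(O[C:7]2=[CH:8][C@H:5]([B:9]3OCCO3)[CH:1]=[CH:6]2)cc1>>c1ccc(O[C:7]2=[CH:6][C@@H:1]([B:9]3OCCO3)[CH:5]=[CH:8]2)cc1`: B9-C5 breaks and B9-C1 forms. Read the left-hand structure the way you would read any substrate. The carbocycle has five atoms: C1, C5, C6, C7 and C8. C5 carries the boryl group, whose boron B9 sits in a ring of five atoms with two oxygens. C7 carries the phenoxy group. C5 and C1 are direct neighbours in the carbocycle. The ring bonds have to be redrawn as well: C5-C8 rises to a double bond, C6-C7 rises to a double bond, C1-C6 drops to a single bond and C7-C8 drops to a single bond. The phenoxy group stays on C7 in the drawing.

As drawn, from left to right, this step is a [1,5]-sigmatropic shift of a boryl group around a cyclopentadiene ring. The two sides of this step are mirror images of one molecule, which a drawing without stereo marks does not show: the step is degenerate.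

The saddle point and the minima on both sides were optimised at B3LYP-D3(BJ)/def2-SVP, and every other level here is a single point on those geometries. How high is the pass that B9 has to cross between C5 and C1? And how far does that number differ from one level to the next, with the structures left as they are? For the numbers that come now, unless something else is named, barriers are counted from the reactant at its lowest located minimum and given in electronic energy, in the gas phase, at B3LYP-D3(BJ)/def2-SVP.

Start with what a change of level does to the pass. With B3LYP-D3(BJ)/def2-SVP as the reference, M06-2X/6-31G(d)//B3LYP-D3(BJ)/def2-SVP gives a barrier, counted from the reactant at its lowest located minimum, that is 1.6 kcal/mol lower, in electronic energy in the gas phase. For the other single point, with B3LYP-D3(BJ)/def2-SVP as the reference, PBE0-D3(BJ)/def2-SVP//B3LYP-D3(BJ)/def2-SVP gives a barrier, counted from the reactant at its lowest located minimum, that is 3.1 kcal/mol lower, in electronic energy in the gas phase.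

Now the barriers themselves. The passage of the boron from C5 to C1 faces a barrier that comes to 13.4 kcal/mol in electronic energy above the reactant at its lowest located minimum at B3LYP-D3(BJ)/def2-SVP in the gas phase. The first single point gives the same passage a barrier that comes to 11.8 kcal/mol in electronic energy above the reactant at its lowest located minimum at M06-2X/6-31G(d)//B3LYP-D3(BJ)/def2-SVP in the gas phase. The other single point gives it a barrier that comes to 10.3 kcal/mol in electronic energy above the reactant at its lowest located minimum at PBE0-D3(BJ)/def2-SVP//B3LYP-D3(BJ)/def2-SVP in the gas phase.

What separates the two ends of the path? The calculation closes the step with a reaction energy that comes to 0.0 kcal/mol in electronic energy between the reactant and the product, each at its lowest located minimum at B3LYP-D3(BJ)/def2-SVP in the gas phase. The first single point shows a reaction energy that comes to 0.0 kcal/mol in electronic energy between the reactant and the product, each at its lowest located minimum at M06-2X/6-31G(d)//B3LYP-D3(BJ)/def2-SVP in the gas phase. The other single point shows a reaction energy that comes to 0.0 kcal/mol in electronic energy between the reactant and the product, each at its lowest located minimum at PBE0-D3(BJ)/def2-SVP//B3LYP-D3(BJ)/def2-SVP in the gas phase.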